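Question: how high is the barrier of this step, and how far does the number differ from level to level on one set of optimised structures?

In `O=[C:2]=[C:1](Cl)Cl.CC[C:5]#[C:3]C1CCC1>>CC[C:5]1=[C:3](C2CCC2)[C:2](=O)[C:1]1(Cl)Cl`, C1 carries two chlorine atoms and is doubly bonded to C2, and C2 in turn is doubly bonded to the oxygen. In the other molecule, C3 carries the cyclobutyl ring, C5 carries the ethyl group, and the two carbons are joined by a triple bond. Two bonds form, C1-C5 and C2-C3. C1-C2 drops to a single bond. C3-C5 stands as a double bond in the product as drawn, where these four carbons make up a four-membered ring. As drawn, from left to right, this step is a [2+2] cycloaddition of a ketene with an alkyne to a cyclobutenone.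

The saddle point and the minima on both sides were optimised at B3LYP-D3(BJ)/def2-SVP, and every other level here is a single point on those structures. How high is the barrier on these structures, and what do the other levels give? Energies are given in electronic energy at B3LYP-D3(BJ)/def2-SVP in the gas phase and a barrier is counted from the complex of the two partners, unless something else is named.

For the saddle point, the calculation gives a barrier that comes to 11.7 kcal/mol above the complex of the two partners, in electronic energy at B3LYP-D3(BJ)/def2-SVP in the gas phase. A change of basis set brings a barrier that comes to 8.2 kcal/mol above the complex of the two partners, in electronic energy at B3LYP-D3(BJ)/6-31G(d)//B3LYP-D3(BJ)/def2-SVP in the gas phase. The next single point, with a new functional, yields a barrier that comes to 14.1 kcal/mol above the complex of the two partners, in electronic energy at ωB97X-D/def2-SVP//B3LYP-D3(BJ)/def2-SVP in the gas phase. Its companion with another basis set has a barrier that comes to 13.5 kcal/mol above the complex of the two partners, in electronic energy at ωB97X-D/6-311+G(d,p)//B3LYP-D3(BJ)/def2-SVP in the gas phase. The last of the series comes out with a barrier that comes to 14.9 kcal/mol above the complex of the two partners, in electronic energy at ωB97X-D/def2-TZVP//B3LYP-D3(BJ)/def2-SVP in the gas phase.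

What separates the two ends of the path, where the four-membered ring is closed? The starting value of the series is a reaction energy that comes to -53.0 kcal/mol between the minima at the two ends of the path, in electronic energy at B3LYP-D3(BJ)/def2-SVP in the gas phase. In the same order of levels, the next entry is a reaction energy that comes to -56.3 kcal/mol between the minima at the two ends of the path, in electronic energy at B3LYP-D3(BJ)/6-31G(d)//B3LYP-D3(BJ)/def2-SVP in the gas phase. The third entry is a reaction energy that comes to -59.5 kcal/mol between the minima at the two ends of the path, in electronic energy at ωB97X-D/def2-SVP//B3LYP-D3(BJ)/def2-SVP in the gas phase. The fourth is a reaction energy that comes to -57.2 kcal/mol between the minima at the two ends of the path, in electronic energy at ωB97X-D/6-311+G(d,p)//B3LYP-D3(BJ)/def2-SVP in the gas phase. The series closes with a reaction energy that comes to -54.3 kcal/mol between the minima at the two ends of the path, in electronic energy at ωB97X-D/def2-TZVP//B3LYP-D3(BJ)/def2-SVP in the gas phase.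

How far does each barrier stand from the one at the level of the geometry? Taking the levels in the order used above, from B3LYP-D3(BJ)/def2-SVP to B3LYP-D3(BJ)/6-31G(d)//B3LYP-D3(BJ)/def2-SVP the barrier, counted from the complex of the two partners, falls by 3.5 kcal/mol; both barriers are in electronic energy in the gas phase. Next, from B3LYP-D3(BJ)/def2-SVP to ωB97X-D/def2-SVP//B3LYP-D3(BJ)/def2-SVP the barrier, counted from the complex of the two partners, rises by 2.4 kcal/mol; both barriers are in electronic energy in the gas phase. For the third single point, from B3LYP-D3(BJ)/def2-SVP to ωB97X-D/6-311+G(d,p)//B3LYP-D3(BJ)/def2-SVP the barrier, counted from the complex of the two partners, rises by 1.8 kcal/mol; both barriers are in electronic energy in the gas phase. Finally, from B3LYP-D3(BJ)/def2-SVP to ωB97X-D/def2-TZVP//B3LYP-D3(BJ)/def2-SVP the barrier, counted from the complex of the two partners, rises by 3.2 kcal/mol; both barriers are in electronic energy in the gas phase.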